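The same two reactants, `[NH2:6][C:9](=[O:1])O` and `C=[CH:4][N:2](C)C`, give two channels that differ in the atom bonded to C4 in the product: what separates their transition states and their barriers?

In both channels the dimethylamino nitrogen N2 is bonded to C4 in the reactant and to C9 in the product. N2-C9 forms and N2-C4 breaks on each channel. The difference lies in the atom that C4 receives from the other reactant.

Channel 2 is drawn as `N[C:9](O)=[O:1].C=[CH:4][N:2](C)C>>C=[CH:4][O:1][C@:9](N)(O)[N:2](C)C`. Here the carbonyl oxygen O1 is the new partner of C4: C4-O1 forms, and C9-O1 drops to a single bond. The product side is one molecule, `C=[CH:4][O:1][C@:9](N)(O)[N:2](C)C`. In it C9 carries four single bonds, to the amino group, the hydroxyl group, N2 and O1, and O1 carries the vinyl group.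

Channel 1 is drawn as `O=[C:9](O)[NH2:6].C=[CH:4][N:2](C)C>>C[N:2](C)[C:9](=O)O.C=[CH:4][NH2:6]`. Here the amino nitrogen N6 is the new partner of C4: C4-N6 forms and C9-N6 breaks. The product side is two molecules, `C[N:2](C)[C:9](=O)O` and `C=[CH:4][NH2:6]`. In these C9 keeps its carbonyl and hydroxyl groups and carries N2 in place of N6, and N6 stands on the vinyl carbon C4.

The reacting atoms form a ring of four atoms at each transition state: N2, C9, O1 and C4 in channel 2, and N2, C9, N6 and C4 in channel 1.

Throughout, by bond order is meant the Wiberg bond order in the IAO basis, by charge the IAO charge, at B3LYP-D3(BJ)/def2-SVP on the data set's geometries. Which new bond has come further at each transition state? How high is each barrier? Which atoms differ in charge between the two saddle points?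

The saddle point of channel 2 has N2-C9 at 1.55 Å and C4-O1 at 1.71 Å and N2-C4 at 1.73 Å at the transition state of channel 2. Of the two new bonds, which has come further? At the transition state of channel 2, N2-C9 is further along than C4-O1. And set against the bond that breaks? At the transition state of channel 2, N2-C9 is further along than N2-C4.

Channel 1 has four changing bonds at its saddle point, with N2-C9 at 1.65 Å and C4-N6 at 1.69 Å and C9-N6 at 1.56 Å and N2-C4 at 1.70 Å at the transition state of channel 1. For its two new bonds, N2-C9 and C4-N6 are about equally far along at the transition state of channel 1. Of the two bonds that break, N2-C4 at the transition state of channel 1, 1.70 Å, is longer than C9-N6, 1.56 Å.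

Now the energies. Barriers are counted from the separate reactants, each as the data set optimised it on its own; unless something else is named they are given in electronic energy, in the gas phase, at B3LYP-D3/TZVP. The energies are the RGD1 data set's own, at B3LYP-D3/TZVP; the set assigned each saddle point to its reaction with a trained classifier and reports no path followed from any of them at a DFT level; bond orders and charges are ours, at B3LYP-D3(BJ)/def2-SVP on the data set's geometries. Set side by side, going from channel 1 to channel 2 lowers the barrier in electronic energy at B3LYP-D3/TZVP in the gas phase (above the separate reactants, each as the data set optimised it on its own) by 1.2 kcal/mol, from 60.4 kcal/mol to 59.2 kcal/mol. On these two barriers, channel 2 and channel 1 lie too close to name a winner. For the overall step, the reaction energy in electronic energy at B3LYP-D3/TZVP in the gas phase (between the molecules of the two sides, each as the data set optimised it on its own) on channel 2, 14.6 kcal/mol, is higher than that on channel 1, -7.4 kcal/mol.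

In which features do the two transition states differ? The bond common to both that forms is N2-C9. N2-C9 at the transition state of channel 1, 1.65 Å, is longer than that bond at the transition state of channel 2, 1.55 Å. Set against its reactants and products, the transition state of channel 2 is late, and the transition state of channel 1 is central.

Next come the atoms of the ring. At the carbon that changes partners on the carbonyl side, the charge on C9 at the transition state of channel 1, 0.57 e, and that at the transition state of channel 2, 0.57 e, are about the same. The atom that bonds to C4 differs between the channels, and the calculation places -0.53 e on O1 at the transition state of channel 2 and -0.35 e on N6 at the transition state of channel 1. At the nitrogen of the dimethylamino group, the charge on N2 at the transition state of channel 2, -0.06 e, is more positive than that at the transition state of channel 1, -0.09 e. At the vinyl carbon, the charge on C4 at the transition state of channel 1, 0.05 e, is more negative than that at the transition state of channel 2, 0.09 e.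

Does the charge on C4 at the transition state go along with the barrier here?

In this pair the lower barrier in electronic energy at B3LYP-D3/TZVP in the gas phase goes with the more positive charge on C4 at the transition state.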